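I start with the structures as drawn. `C=C/C=C/C` is an open chain of five carbons with two double bonds and a methyl group at one end of the diene unit. `O=CC1OCCO1` is an aldehyde, and its carbonyl carbon carries a five-membered ring with two oxygens in it.

I write the step out with labels: `C/[CH:4]=[CH:3]/[CH:2]=[CH2:1].C1COC([CH:6]=[O:5])O1>>C[C@H:4]1[CH:3]=[CH:2][CH2:1][C@H:6](C2OCCO2)[O:5]1`. Now I place the groups. C4 carries the methyl group. C1 is the bare methylene end. C6 is the aldehyde carbon, it carries the five-membered ring, and O5 is its oxygen. That ring stays as drawn on both sides.

Next I read off the bonds. C1-C6 forms. C4-O5 forms. C6-O5 drops to a single bond. C1-C2 drops to a single bond. C3-C4 drops to a single bond. C2-C3 rises to a double bond. The product holds a new six-membered ring, made of C1, C2, C3, C4, O5 and C6.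

The step drawn here, read from left to right, is a hetero-Diels-Alder reaction of a diene with a heterodienophile.

I fix the structures now. The saddle point and the minima on both sides were optimised at B3LYP-D3(BJ)/def2-SVP, in the gas phase. At the saddle point, the reacting atoms form a ring of six atoms, and the shape is exo. Every other level is a single point on these structures.

What I want to know is plain. How high is the barrier at the level of the optimisation? What does each other level give? What is the reaction energy at each level? How far does each barrier lie from the reference?

What follows is electronic energy at B3LYP-D3(BJ)/def2-SVP in the gas phase, with each barrier counted from the separated molecules, wherever nothing else is named. I begin at the level of the optimisation, which gives a barrier that comes to 10.6 kcal/mol in electronic energy above the separated molecules at B3LYP-D3(BJ)/def2-SVP in the gas phase.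

I take the other levels one functional after another. The first single point gives a barrier that comes to 19.0 kcal/mol in electronic energy above the separated molecules at B3LYP/6-31G(d)//B3LYP-D3(BJ)/def2-SVP in the gas phase. I note a barrier that comes to 12.5 kcal/mol in electronic energy above the separated molecules at PBE0-D3(BJ)/def2-TZVP//B3LYP-D3(BJ)/def2-SVP in the gas phase as the next entry. Then I write down a barrier that comes to 16.6 kcal/mol in electronic energy above the separated molecules at ωB97M-V/def2-TZVP//B3LYP-D3(BJ)/def2-SVP in the gas phase. My last barrier is a barrier that comes to 16.6 kcal/mol in electronic energy above the separated molecules at ωB97X-D/6-311+G(d,p)//B3LYP-D3(BJ)/def2-SVP in the gas phase.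

Now the reaction energies, in the same order. I start from a reaction energy that comes to -32.4 kcal/mol in electronic energy between the separate, relaxed molecules of the two sides at B3LYP-D3(BJ)/def2-SVP in the gas phase. The first single point gives a reaction energy that comes to -23.9 kcal/mol in electronic energy between the separate, relaxed molecules of the two sides at B3LYP/6-31G(d)//B3LYP-D3(BJ)/def2-SVP in the gas phase. I note a reaction energy that comes to -34.2 kcal/mol in electronic energy between the separate, relaxed molecules of the two sides at PBE0-D3(BJ)/def2-TZVP//B3LYP-D3(BJ)/def2-SVP in the gas phase as the next entry. Then I write down a reaction energy that comes to -32.7 kcal/mol in electronic energy between the separate, relaxed molecules of the two sides at ωB97M-V/def2-TZVP//B3LYP-D3(BJ)/def2-SVP in the gas phase. My last entry here is a reaction energy that comes to -32.1 kcal/mol in electronic energy between the separate, relaxed molecules of the two sides at ωB97X-D/6-311+G(d,p)//B3LYP-D3(BJ)/def2-SVP in the gas phase.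

That leaves the shifts of the barrier, and I keep the order. To begin, with B3LYP-D3(BJ)/def2-SVP as the reference, B3LYP/6-31G(d)//B3LYP-D3(BJ)/def2-SVP gives a barrier, counted from the separated molecules, that is 8.4 kcal/mol higher, in electronic energy in the gas phase. Next in line, with B3LYP-D3(BJ)/def2-SVP as the reference, PBE0-D3(BJ)/def2-TZVP//B3LYP-D3(BJ)/def2-SVP gives a barrier, counted from the separated molecules, that is 1.9 kcal/mol higher, in electronic energy in the gas phase. Third, with B3LYP-D3(BJ)/def2-SVP as the reference, ωB97M-V/def2-TZVP//B3LYP-D3(BJ)/def2-SVP gives a barrier, counted from the separated molecules, that is 6.0 kcal/mol higher, in electronic energy in the gas phase. And for the final level, with B3LYP-D3(BJ)/def2-SVP as the reference, ωB97X-D/6-311+G(d,p)//B3LYP-D3(BJ)/def2-SVP gives a barrier, counted from the separated molecules, that is 6.0 kcal/mol higher, in electronic energy in the gas phase.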